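The reactant `[CH3:2][CH2:1][CH2:5]C[C:7](=[O:8])N(O)O` carries a carbonyl group, C7 doubly bonded to O8, with a nitrogen on one side that bears two hydroxyl groups and a straight chain of four carbons on the other. C7 is bonded to an unlabelled methylene group, this group to C5, C5 to C1, and C1 to the methyl carbon C2, one of whose hydrogens is H2. With labels the step is `ON(O)[C:7](C[CH2:5][CH2:1][CH3:2])=[O:8]>>ON(O)[C:7]1([OH:8])C[CH2:5]1.[CH2:2]=[CH2:1]`.

The products show what has to happen. In `ON(O)[C:7]1([OH:8])C[CH2:5]1` the carbon C7 sits in a ring of three carbons with the unlabelled methylene group and C5, so C5-C7 forms. O8 now carries the former H2, so O8-H2 forms and C7-O8 drops to a single bond. The second product, `[CH2:2]=[CH2:1]`, is made of C1 and C2 alone: C5-C1 breaks, C2-H2 breaks, and C1-C2 rises to a double bond. Two bonds form and two break in the same step. At the saddle point the reacting atoms H2, C2, C1, C5, C7 and O8 form a ring of six atoms.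

The saddle point and the minima on both sides of it were optimised at B3LYP-D3(BJ)/def2-SVP; each other level enters as a single point on those structures. How high is the barrier of this step, and how much does the number move when the level is changed? What does the reaction energy come to at each level? For the energies a convention is needed: the level is B3LYP-D3(BJ)/def2-SVP in the gas phase and the energies are given in electronic energy, unless something else is named; a barrier is counted from the minimum at the reactant end of the path.

For the barrier, keeping the structures of the saddle point and of the minima on both sides as B3LYP-D3(BJ)/def2-SVP gave them, the barrier in electronic energy above the minimum at the reactant end of the path in the gas phase is 92.4 kcal/mol at B3LYP-D3(BJ)/def2-SVP, 93.7 kcal/mol at B3LYP/def2-SVP and 93.0 kcal/mol at M06-2X/def2-TZVP.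

The reaction energies go in the same order of levels. The geometry's own level yields a reaction energy in electronic energy between the minima at the two ends of the path at B3LYP-D3(BJ)/def2-SVP in the gas phase that comes to 52.6 kcal/mol. Next comes a reaction energy in electronic energy between the minima at the two ends of the path at B3LYP/def2-SVP//B3LYP-D3(BJ)/def2-SVP in the gas phase that comes to 51.4 kcal/mol. The third value is a reaction energy in electronic energy between the minima at the two ends of the path at M06-2X/def2-TZVP//B3LYP-D3(BJ)/def2-SVP in the gas phase that comes to 45.2 kcal/mol.

Now the shifts of the barrier. As for the dispersion term, at B3LYP-D3(BJ)/def2-SVP, in electronic energy, the D3(BJ) dispersion term lowers the barrier, counted from the minimum at the reactant end of the path, by 1.3 kcal/mol. As for the remaining level, set against B3LYP-D3(BJ)/def2-SVP, M06-2X/def2-TZVP//B3LYP-D3(BJ)/def2-SVP moves the barrier, counted from the minimum at the reactant end of the path, by 0.7 kcal/mol, which counts as about the same, both in electronic energy in the gas phase.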